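Which bonds have to be made and which broken on the way from left to right in this step: `COC(=O)[C:9]1=[C:5](c2cccnc2)[N:6](C)[C:1](=[O:4])[C:8]1=[O:2]>>COC(=O)[C:9](/[C:5](c1cccnc1)=[N:6]/C)=[C:8]=[O:2].[C-:1]#[O+:4]`?

The step drawn here, read from left to right, is a loss of carbon monoxide from a pyrrole-2,3-dione to an imidoylketene.

Two bonds break, N6-C1 and C1-C8, and no bond forms between atoms that are unbonded on the left. Start with the reactant, a five-membered ring of N6, C1, C8, C9 and C5. C1 and C8 are neighbouring ring carbons, each with a carbonyl oxygen: O4 on C1, O2 on C8. Both broken bonds end at C1, and their loss takes C1 out of the ring with O4 still attached. That pair is the small molecule on the right, carbon monoxide. C1-O4 is drawn double in the ring and triple in carbon monoxide, where C1 bears a formal negative charge and O4 a formal positive one. The four remaining ring atoms open into a chain, running N6, C5, C9, C8, and this chain is the backbone of the other product. N6-C5 rises to a double bond. C9-C5, the ring's double bond on the left, drops to a single bond. C8-C9 rises to a double bond. On the right, C9, C8 and O2 form the ketene unit, and C5 and N6 form the imine unit. At the reacting atoms the drawing puts a methyl group on N6, a pyridine ring on C5 and a methyl ester on C9.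

The geometries, the harmonic frequencies and the energies all come from one level, B3LYP-D3(BJ)/def2-SVP in the gas phase; each reaction energy is the difference between the separate, relaxed molecules of the two sides: what the product side has, less what the reactant side has; in this class one molecule becomes two. This step has an electronic reaction energy of 40.0 kcal/mol; with zero-point energy it stands at 35.2 kcal/mol: a correction of -4.8 kcal/mol. Zero-point energy is what vibrations hold even at absolute zero; two molecules made from one have fewer vibrations together than the one had. For the 8,144 computed steps of whatever class in which one molecule becomes two, the largest with 24 non-hydrogen atoms, the correction has a median of -3.8 kcal/mol, and four in five lie between -5.0 kcal/mol and -2.4 kcal/mol; for any such step of a class not counted here: take 3.8 kcal/mol off its electronic reaction energy; margin 1.4 kcal/mol. Counting this class alone, 226 steps give a median correction of -4.8 kcal/mol, four in five between -5.1 kcal/mol and -4.6 kcal/mol; this step lies inside that range. With the class known, take 4.8 kcal/mol off a further step's electronic reaction energy to get the one with zero-point energy, with a margin of 0.3 kcal/mol, that range's farthest reach from its median; a margin here is on the correction alone, not on the reaction energy's own accuracy. This step by the coarser rule: 36.2 kcal/mol, against 35.2 kcal/mol from the calculation, a gap of 1.0 kcal/mol, inside that rule's margin of 1.4 kcal/mol. The class's rule on this step: 40.0 kcal/mol less 4.8 kcal/mol gives 35.2 kcal/mol, which is the computed value to the tenth; here the class's rule comes nearer. With the geometries unchanged, a better level, ωB97M-V/def2-TZVP, gives this step an electronic reaction energy of +29.0 kcal/mol.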